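The forecaster's first thought on seeing the structures was to ask which atoms would meet. The step as drawn answers that: `COC(=O)[C:6]1=[CH:1][CH:3]=[CH:9]C1.FC[CH:2]=[O:8]>>COC(=O)[C@:6]12C[C@H:9]([CH:3]=[CH:1]1)[C@@H:2](CF)[O:8]2`. The step drawn here, read from left to right, is a hetero-Diels-Alder reaction of a diene with a heterodienophile. Here partner A is `COC(=O)[C:6]1=[CH:1][CH:3]=[CH:9]C1`, which bears C1, C3, C6 and C9, and partner B is `[O:8]=[CH:2]CF`, which bears C2 and O8.

What can be read off the drawing? C6 carries the ester group and stands at one end of the diene, with C9 at the other end. C2 is the aldehyde carbon and carries the fluoromethyl group. Across the arrow, C9-C2 and C6-O8 form as new bonds, C3-C1 rises to a double bond, C9-C3 and C1-C6 drop to single bonds, and C2-O8 drops to a single bond.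

The forecaster reasoned that the ester group on C6 would lower the donor ability of the diene. It reasoned that the aldehyde would bring little to offset that, and, mistakenly, that the fluoromethyl group next to C2 would make it a poorer partner still, when in fact that electron-withdrawing group makes it a better heterodienophile. The forecaster concluded that neither partner would make up for the other, so the whole cost of a weakly activated cycloaddition should be paid. The forecaster judged C2 to be the electrophilic end of the aldehyde and mistook C9, the unsubstituted end of the diene, for the nucleophilic end, though the ester group on C6 makes C9 the electrophilic one. It inferred that C9-C2 should run ahead, with C6-O8 at the ester-bearing carbon trailing behind it. The forecaster pictured a transition state near the middle of the path, with one bond ahead and the other trailing.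

What has to be known now? A height, two lengths and a place along the path. The path in question is the exo one, with the ester carbonyl group s-trans to the C1-C6 double bond, and the reacting atoms form a ring of six atoms at its transition state. Is there a true saddle point to measure at all? The optimised structure has a single imaginary frequency of 484i cm-1. Along the path the bonds change in one stage.

Before any height, its terms need fixing: the level is ωB97M-V/def2-TZVP//B3LYP-D3(BJ)/def2-SVP in the gas phase, the energies are given in electronic energy and a barrier is counted from the separated molecules, unless something else is named. What does the climb cost on each side? The 23.0 kcal/mol of electronic energy to distort partner A, the 18.3 kcal/mol of electronic energy to distort partner B and the electronic interaction energy of -24.7 kcal/mol between them add up to the barrier of 16.6 kcal/mol in electronic energy above the separated molecules at B3LYP-D3(BJ)/def2-SVP in the gas phase. Of the two partners, the electronic distortion energy of partner B at B3LYP-D3(BJ)/def2-SVP in the gas phase, 18.3 kcal/mol, is smaller than that of partner A, 23.0 kcal/mol. And the height from the separated molecules? The calculation arrives at a barrier that comes to 20.6 kcal/mol in electronic energy above the separated molecules at ωB97M-V/def2-TZVP//B3LYP-D3(BJ)/def2-SVP in the gas phase. The blind forecast of 25.0 kcal/mol for the barrier in electronic energy above the separated molecules at ωB97M-V/def2-TZVP//B3LYP-D3(BJ)/def2-SVP in the gas phase came out 4.4 kcal/mol too high. The far end of the step comes with a reaction energy that comes to -9.3 kcal/mol in electronic energy between the separate, relaxed molecules of the two sides at ωB97M-V/def2-TZVP//B3LYP-D3(BJ)/def2-SVP in the gas phase.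

Which pair of frontier orbitals stands closer in energy? The gap from the HOMO of partner B to the LUMO of partner A at B3LYP-D3(BJ)/def2-SVP, 5.8 eV, is larger than the gap from the HOMO of partner A to the LUMO of partner B at B3LYP-D3(BJ)/def2-SVP, 5.1 eV. Which way has charge moved, and how much of it? That needs a definition: the bond orders are of Wiberg's kind, in the IAO basis and the charges are IAO charges, at B3LYP-D3(BJ)/def2-SVP. Partner A has given up 0.27 e of charge at the transition state, and partner B has taken up 0.27 e of charge at the transition state. For the reacting oxygen, the calculation sets O8 with a charge of -0.38 e at the reactant end of the path beside O8 with a charge of -0.48 e at the transition state.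

Where do the two forming contacts stand at the saddle point? For the carbon-carbon contact, the geometry shows C9-C2 measuring 1.90 Å. The forecast of 2.05 Å for C9-C2 came out 0.15 Å too long, which counts as a hit. The carbon-oxygen contact comes with C6-O8 measuring 2.13 Å. The forecast of 2.38 Å for C6-O8 came out 0.25 Å too long.

Lengths alone leave open how much bonding exists at that point, and bond orders have to answer it. Here the bond order of C9-C2 at the transition state, 0.55, is larger than that of C6-O8, 0.30. In terms of the whole change, C9-C2 has made 58% of its change in bond order at the transition state, and C6-O8 has made 33% of its change in bond order. The two forming bonds have made 46% of their change in bond order on average. Where, then, does the saddle point lie along the path? The blind forecast that the transition state would be central holds: this is a central transition state.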